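`F[C:4]1=[CH:2][CH:1]=[CH:7][C@H:9]1[SiH3:5]>>F[C:4]1([SiH3:5])[CH:2]=[CH:1][CH:7]=[CH:9]1`

`CC(C)[C:4]1=[CH:2][CH:1]=[CH:7][C@@H:9]1[SiH3:5]>>CC(C)[C:4]1([SiH3:5])[CH:2]=[CH:1][CH:7]=[CH:9]1`

One class holds both reactions shown: taken from left to right as drawn, either one is a [1,5]-sigmatropic shift of a silyl group around a cyclopentadiene ring.

The fluoro member and the isopropyl member both carry one silyl group on one five-membered carbon ring, on the left-hand side and on the right-hand side alike. On the left-hand side of each reaction the silyl group stands on C9, a ring carbon that also bears a hydrogen; the right-hand side has it on C4, the ring neighbour of C9. The right-hand side has the new bond Si5-C4, and Si5-C9 is gone. C2-C1 and C9-C7 rise to double bonds; C4-C2 and C1-C7 drop to single bonds. The one group changed is the substituent on C4: a fluorine atom in the fluoro member, an isopropyl group in the isopropyl member. It sits on C4 on both sides, on an atom whose bonds change: on the left-hand side next to C9, on the right-hand side beside the silyl group on the same carbon.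

The level B3LYP-D3(BJ)/def2-SVP and the gas phase are common to the four reaction energies; lower means more negative or less positive, and a lower member is named only where the two differ by more than 1.0 kcal/mol; reactants and products keep the structures optimised at B3LYP-D3(BJ)/def2-SVP, where their harmonic frequencies are computed as well; a reaction energy is, for both members, the difference between the reactant and the product, each at its lowest located minimum, left-hand side subtracted from right-hand side; each free energy is that of ideal gases at 1 atm and 298.15 K.

For the reaction energy in electronic energy the calculation returns 9.3 kcal/mol for the fluoro member and 3.7 kcal/mol for the isopropyl member, so that the isopropyl member lies 5.6 kcal/mol lower.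

The fluoro member's reaction energy in free energy amounts to 9.3 kcal/mol, the isopropyl member's to 4.3 kcal/mol: a difference of 5.0 kcal/mol, and the isopropyl member lies lower.

Subtracting the fluoro member's reaction energy from the isopropyl member's gives the energy of a formal exchange: the isopropyl member's reaction forwards, the fluoro member's backwards.

The shifts from electronic energy to free energy are 0.0 kcal/mol (the fluoro member) and +0.6 kcal/mol (the isopropyl member); the difference reads -5.6 kcal/mol in electronic energy and -5.0 kcal/mol in free energy and so changes by 0.6 kcal/mol.

The count for this class covers 127 pairs built from 106 reactions: 0.4 kcal/mol is the median size of a difference's change, 0.3 kcal/mol that of a reaction energy's shift; in eight pairs out of ten the change is 0.7 kcal/mol or less; for the 108 pairs that can be ranked in electronic energy, the ranking in free energy is the same in 98, reversed in none and too close to call in 10; this pair was itself counted.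

Looking ahead to the next pair of this class, estimate the difference in free energy by the one in electronic energy; eight times out of ten the two lie within 0.7 kcal/mol; of the 108 ranked pairs the ranking survives in 98; single reaction energies are shifted no more than differences in this class: 0.3 kcal/mol against 0.4 kcal/mol in the median; what is measured is the change of the kind of energy, not the error of the harmonic treatment.

In this pair the difference changes by 0.6 kcal/mol, within the rule's 0.7 kcal/mol; in electronic energy as in free energy, the lower reaction energy belongs to the isopropyl member.

How often such an estimate holds was counted on some computed cases of the class; for further cases it may hold less often.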